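`COC(=O)[C:2]1=[CH:1][C@@H:6]2[C@@H](c3ncco3)C[C@H:7]1[O:5][C:3]2=O`

C2 carries the ester group and is double-bonded to C1. C1 is joined to C6, and C6 is bonded to the lactone carbonyl carbon C3 and to the ring carbon that bears the oxazolyl group. C7 is bonded to C2 and carries the ring oxygen O5, and O5 closes the bridge to C3. The reaction as drawn is `COC(=O)[C:2]1=[CH:1][C@@H:6]2[C@@H](c3ncco3)C[C@H:7]1[O:5][C:3]2=O>>COC(=O)[C:2]1=[CH:7]C[C@H](c2ncco2)[CH:6]=[CH:1]1.O=[C:3]=[O:5]`. As drawn, from left to right, this step is a retro-Diels-Alder loss of carbon dioxide from the bicyclic adduct of a 2-pyrone and an alkene.

Two bonds break, C6-C3 and C7-O5. In the drawn carbocycle C6-C1 rises to a double bond, C2-C7 rises to a double bond and C1-C2 drops to a single bond. O5-C3 rises to a double bond in the departing carbon dioxide.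

From the structures one would expect a concerted pericyclic process. The forecaster reasoned that a single transition state with no intermediate would mean a path in one stage. The forecaster judged the carbon-oxygen bond to be the weaker of the two. It reasoned that positive character developing at C7 would spread toward the C1-C2 double bond and, mistakenly, toward the ester carbonyl, which sits on the middle carbon of that allyl unit and cannot share the charge. It also held, mistakenly, that charge on C6 would reach only the carbon bearing the oxazolyl group; that carbon is saturated, and C6 is allylic too, so its charge can spread to C2. The forecaster expected C7-O5 to be further along at the transition state, with C6-C3 lagging. The forecaster thought that forming carbon dioxide and a conjugated diene would lower the barrier; it reasoned that stretching two bonds at once would still exact a price. The forecaster judged that the reorganisation of the two bonds would keep the transition state central.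

Now the path itself. How many stages does it have? The blind forecast that the path would run in one stage holds: the path has a single stage. What follows is electronic energy at B3LYP-D3(BJ)/def2-SVP in the gas phase wherever nothing else is named, with each barrier counted from the minimum at the reactant end of the path. Bond orders are Wiberg bond orders in the IAO basis and charges are IAO charges.

Where does the transition state lie? The transition state lies at 52% of the stretch of the path in which the bonds change. The bonds to read at this saddle point are C6-C3 and C7-O5. 52% into the stretch of the path in which the bonds change, the electronic energy at B3LYP-D3(BJ)/def2-SVP in the gas phase stands at 32.1 kcal/mol above the minimum at the reactant end of the path; C6-C3 is 1.84 Å long (bond order 0.54), C7-O5 is 2.14 Å long (0.28). The blind forecast that the transition state would be central holds: the two breaking bonds have made 55% of their change in bond order at the transition state, on average: by that measure (under 40% early, over 60% late) it is central; where it lies on the way, in per cent of the stretch, is another measure.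

Do C6-C3 and C7-O5 change together or one after the other? The blind forecast that C7-O5 would change before C6-C3 along the path holds: along the path C7-O5 changes before C6-C3. C7-O5 is half changed at 40% of the stretch of the path in which the bonds change, and C6-C3 is half changed at 57% of that stretch.

Next comes the height of the saddle point. For this height the calculation yields a barrier in electronic energy above the minimum at the reactant end of the path at ωB97M-V/def2-TZVP//B3LYP-D3(BJ)/def2-SVP in the gas phase that comes to 38.5 kcal/mol. Beside it stands a barrier in electronic energy above the minimum at the reactant end of the path at B3LYP-D3(BJ)/def2-SVP in the gas phase that comes to 32.1 kcal/mol. The blind forecast of 32.0 kcal/mol for the barrier in electronic energy above the minimum at the reactant end of the path at B3LYP-D3(BJ)/def2-SVP in the gas phase lies 0.1 kcal/mol under the calculated value and counts as a hit.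

Past the saddle point, the bonds to read are again C6-C3 and C7-O5. 98% into the stretch of the path in which the bonds change, the electronic energy at B3LYP-D3(BJ)/def2-SVP in the gas phase stands at 11.6 kcal/mol above the minimum at the reactant end of the path; C6-C3 is 2.38 Å long (bond order 0.08), C7-O5 is 2.44 Å long (0.03). The point at 98% of that stretch is not the path's end: its energy stands 20.1 kcal/mol above the minimum at the product end of the path. The calculation gives a reaction energy of -8.5 kcal/mol in electronic energy between the minima at the two ends of the path at B3LYP-D3(BJ)/def2-SVP in the gas phase.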